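The forecaster thought at once of a shift of one carbon from one neighbour to another. The reactant is `C=C(N)[C@H](C)C(C)=C=O`, and with labels the whole step is `C=[C:6](N)[C@H:8](C)[C:1](C)=[C:4]=O>>C=[C:6](N)[C:4](=O)/[C:1](C)=[CH:8]/C`.

What can be read off the drawing? In the reactant C6 carries an amino group and a terminal methylene group, and it is bonded to C8. C8 bears a methyl group and a hydrogen and is bonded to C1. C1 bears a methyl group and is doubly bonded to C4, which is doubly bonded to oxygen. Between reactant and product C6-C8 breaks and C4-C6 forms. C4-C1 drops to a single bond, and C1-C8 rises to a double bond. The reacting atoms C4, C6, C8 and C1 make a ring of four atoms at the transition state.

What height of barrier did the forecaster reason toward? The forecaster reasoned that a shift within four centres should be costly, because the migrating carbon would have to be partly bonded to two carbons at once with poor overlap. It reasoned that several features should ease this. The forecaster thought that C4 would readily accept partial bonding from an approaching carbon. It thought that the amino group and the methylene group would feed electron density into C6, so that the transition state could take on some polar character. The methyl groups were expected to stabilise the new double bond. The barrier was therefore expected to be one that could be overcome.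

Where did it place the transition state, and how long did it make the two bonds? The forecaster expected energy to be released, which should pull the transition state toward the reactant side. The forecaster argued that C6 would need bonding to C4 before it could let go of C8, so that the two changes should stay roughly level. It concluded that the transition state would be central. The forming distance was expected to be somewhat longer than the breaking one.

What does the geometry of the saddle point look like? The calculation gives 1.85 Å for C6-C8 and 1.74 Å for C4-C6 at the transition state. The guess that the forming distance would be longer than the breaking one does not hold.

How far has each bond changed there? A word on the measures used: the charges are IAO charges and the bond orders are of Wiberg's kind, in the IAO basis, at B3LYP-D3(BJ)/def2-SVP on the data set's geometries. The calculation gives a bond order of 0.57 for C6-C8 at the transition state and a bond order of 0.62 for C4-C6. On the share of change: C6-C8 has made 42% of its change in bond order, and C4-C6 has made 66% of its change in bond order. These changes are less level than the forecaster expected, with the forming bond ahead. On the pair: on average the two forming and breaking bonds stand at 54% of their change in bond order. The two bonds that change only in order show a bond order of 1.39 for C4-C1 and a bond order of 1.19 for C1-C8.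

Is there a polar look to the ring? The calculation gives a charge of 0.08 e on C6, a charge of 0.31 e on C4 and a charge of -0.04 e on C8.

How high is the barrier? On the convention: barriers are counted from the reactant as the data set optimised it on its own; unless something else is named they are given in electronic energy, in the gas phase, at B3LYP-D3/TZVP. The energies are the RGD1 data set's own, at B3LYP-D3/TZVP; the set assigned the saddle point to this reaction with a trained classifier and reports no path followed from it at a DFT level; bond orders and charges are ours, at B3LYP-D3(BJ)/def2-SVP on the data set's geometries. The data set lists this step in the opposite direction: the side told here as the reactant is the one that it lists as the product, and the barrier told here is counted from the data set's own energies of the saddle point and of that side. The calculation gives a barrier in electronic energy at B3LYP-D3/TZVP in the gas phase (above the reactant as the data set optimised it on its own) that comes to 59.0 kcal/mol. For the two sides it gives a reaction energy of -9.5 kcal/mol in electronic energy at B3LYP-D3/TZVP in the gas phase (between the molecules of the two sides, each as the data set optimised it on its own). For the way back it gives a 68.5 kcal/mol reverse barrier in electronic energy at B3LYP-D3/TZVP in the gas phase (above the product as the data set optimised it on its own).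

What became of each item? On the barrier: the blind forecast of 33.0 kcal/mol for the barrier in electronic energy at B3LYP-D3/TZVP in the gas phase (above the reactant as the data set optimised it on its own) lies 26.0 kcal/mol under the calculated value. On the position of the saddle point: the blind forecast that the transition state would be central holds: the saddle point is central. On the breaking bond: the blind forecast of 2.10 Å for C6-C8 at the transition state is 0.25 Å longer than the calculated value. On the forming bond: the forecast of 2.20 Å for C4-C6 is 0.46 Å longer than the calculated value.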